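Bonds to make and break in `FC(F)(F)/[C:2](=[CH:8]/[C:5](c1ccccc1Cl)=[O:7])[O:4][SiH3:3]>>FC(F)(F)[C:2](/[CH:8]=[C:5](/c1ccccc1Cl)[O:7][SiH3:3])=[O:4]`: O7-Si3 is the one to make, O4-Si3 the one to break. The step drawn here, read from left to right, is a 1,5-shift of a silyl group between the two oxygens of a silyl enol ether of a 1,3-dicarbonyl compound.

Reactant first, for my own reference: `[O:7]=[C:5](/[CH:8]=[C:2](\[O:4][SiH3:3])C(F)(F)F)c1ccccc1Cl`. Its backbone is a three-carbon chain, C2, C8, C5, with an oxygen on each end carbon: O4 on C2 and O7 on C5. As drawn, C8-C2 is the double bond of the chain and C5-C8 is a single bond. C8 is the middle carbon and carries one hydrogen. C2 also carries the trifluoromethyl group. O4 is a single-bonded oxygen linking C2 to Si3, and Si3 has three hydrogen atoms as its other partners. O7 is a carbonyl oxygen with C5 as its one partner. C5 also carries a phenyl ring with chlorine on the ring carbon next to the point of attachment. Note that the two oxygens are different as drawn: the carbon of O4 holds the trifluoromethyl group, the carbon of O7 holds the chlorinated phenyl ring.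

Now the changes, all in the same step. O4-Si3 breaks and O7-Si3 forms. C2-O4 rises to a double bond and C8-C2 drops to a single bond. C5-C8 rises to a double bond and O7-C5 drops to a single bond. That is one bond formed and one broken, plus four changes of order along the chain. The hydrogen on C8, the trifluoromethyl group on C2 and the chlorinated phenyl ring on C5 all stay on their carbons. One molecule goes in and one comes out, with the same atoms on both sides.

New in the product, `[O:4]=[C:2](/[CH:8]=[C:5](\[O:7][SiH3:3])c1ccccc1Cl)C(F)(F)F`: C2 is now a carbonyl carbon bearing the trifluoromethyl group, and C5 now bears the silyl ether oxygen O7 and a double bond to C8.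

In this class one molecule passes through the saddle point; level, geometries and harmonic frequencies: B3LYP-D3(BJ)/def2-SVP; an ideal gas, 298.15 K, 1 atm; barriers count from the reactant at its lowest located minimum. A Gibbs free energy of activation adds to the electronic barrier the changes in zero-point energy, thermal enthalpy and, times minus the temperature, entropy. A correction of +1.0 kcal/mol leads from 6.7 kcal/mol in electronic energy to 7.7 kcal/mol in free energy. By itself the entropy term is +1.6 kcal/mol: on one molecule's way to the saddle point, translation and nearly all rotation stay as they were. Over 106 counted reactions of the class: a median of +1.2 kcal/mol, +0.4 kcal/mol to +2.2 kcal/mol for four in five; here it lies inside that range. What to try on a further reaction of the class: add 1.2 kcal/mol, allow a margin of 1.0 kcal/mol; at least four cases in five stayed inside that. This reaction's own sum, 7.9 kcal/mol, misses the computed 7.7 kcal/mol by 0.2 kcal/mol: inside the margin.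

How often such an estimate holds was counted on some computed cases of the class; for further cases it may hold less often.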